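`Fc1c(F)c(F)c(CC[S@@H+:6][SiH2-:9])c(F)c1F>>Fc1c(F)c(F)c(CC[S:6][SiH3:9])c(F)c1F`

`COc1cccc(CC[S@@H+:6][SiH2-:9])c1>>COc1cccc(CC[S:6][SiH3:9])c1`

The two reactions drawn here belong to one class: read from left to right, each is a shift of a hydrogen from sulfur to silicon in the Lewis adduct of a silylene with a single thiol molecule, the second half of the insertion into the S-H bond, computed in the gas phase.

Same in both: the reacting core. Sulfur S6 has three partners, namely H6, the silicon Si9 and a chain of two methylene groups. As drawn, S6 carries the positive formal charge and Si9 the negative one, and Si9 has two hydrogens of its own besides H6's future place on it. The bond changes are shared too: the Si9-H6 bond forms and the S6-H6 bond breaks.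

The two molecules differ at the far end of the chain, and the one changed group is the aryl ring that stands there. In the pentafluorophenyl member, the ring has fluorine on all five positions left open by the chain. In the 3-methoxyphenyl member, the ring has a single methoxy group, meta to the chain, and four ring hydrogens. Where that puts the change: on neither reacting atom, and on no neighbour of one. The methylene carbon bonded to S6 is the neighbour, and the ring hangs on the second methylene carbon, so two carbons separate the ring from S6.

Each product is neutral as drawn, with no formal charges. S6 now has two partners, the chain and Si9, and Si9 carries three hydrogens, the former H6 among them. The ring and chain of each member come through unchanged.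

Both members' barriers are counted from the reactant at its lowest located minimum; every barrier below is computed at B3LYP-D3(BJ)/def2-SVP in the gas phase; both kinds of energy rest on the geometries computed at B3LYP-D3(BJ)/def2-SVP, and the harmonic frequencies are computed there too; which barrier is the lower is said only for gaps over 1.0 kcal/mol; the free energies are for 298.15 K, each molecule taken as an ideal gas at 1 atm.

The pentafluorophenyl member comes to a barrier of 15.3 kcal/mol in electronic energy, the 3-methoxyphenyl member to one of 16.1 kcal/mol; at 0.8 kcal/mol apart the two are too close to call.

In free energy the calculation gives 12.1 kcal/mol for the pentafluorophenyl member and 14.3 kcal/mol for the 3-methoxyphenyl member: the pentafluorophenyl member has the lower barrier, by 2.2 kcal/mol.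

The pentafluorophenyl member's barrier moves by -3.2 kcal/mol from electronic energy to free energy, the 3-methoxyphenyl member's by -1.8 kcal/mol; taken as the 3-methoxyphenyl member's barrier less the pentafluorophenyl member's, the gap is +0.8 kcal/mol in electronic energy and +2.2 kcal/mol in free energy, a move of 1.4 kcal/mol.

Among 123 counted pairs that 117 reactions of the class form, 2.3 kcal/mol is the median size of a barrier's move and 0.4 kcal/mol that of a gap's; eight of ten gaps move by 0.9 kcal/mol or less; where the gap is called in electronic energy, in 50 pairs, the order holds in free energy in 41, turns in none and is too close to call in 9; the class's count takes in this pair too.

Should a further pair of this class come up, carry the gap over from electronic energy to free energy unchanged and allow 0.9 kcal/mol, which covers eight cases of ten; a barrier by itself moves by 2.3 kcal/mol in the median, at least twice as far as a gap (0.4 kcal/mol); what is counted is what the change of the kind of energy does to a pair's gap, not the error of the harmonic treatment.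

This pair's gap moves by 1.4 kcal/mol, beyond the allowance of 0.9 kcal/mol; the order of the two is too close to call in electronic energy and called in free energy, with the pentafluorophenyl member the lower.

How often such an estimate holds was counted on some computed cases of the class; for further cases it may hold less often.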